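Let me begin with what the forecaster had on the desk. It could see the two structures, the bonds that change, the level of theory and the medium. It could see no number from the calculation, and you should keep that limit in mind as we go. Here is the step as drawn: `c1ccc([N-:1][N+:2]#[CH:9])cc1.C[C:6]#[C:4]C=O>>C[c:6]1[cH:9][n:2][n:1](-c2ccccc2)[c:4]1C=O`. The step drawn here, read from left to right, is a 1,3-dipolar cycloaddition of a nitrile imine to an alkyne. Partner A is `[CH:9]#[N+:2][N-:1]c1ccccc1`, which bears N1, N2 and C9, and partner B is `C[C:6]#[C:4]C=O`, which bears C4 and C6.

Read the drawing with me before we reason about it. What is attached to each atom? In partner A the phenyl ring is attached to N1, and C9 carries one hydrogen. N2 stands between them. In partner B, C6 carries the methyl group and C4 carries the aldehyde group. Two bonds form, C9-C6 and N1-C4. The new ring of the drawn product has five atoms.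

What would someone reason from that alone? The forecaster reasoned that the aldehyde would polarize the triple bond. It reasoned that C6 would be the electrophilic end of the alkyne. C9 was thought to be the nucleophilic end of partner A, so C9 should pair with C6. N1 should then close onto C4 beside the aldehyde. The forecaster reasoned that an electron-poor alkyne and an electron-rich partner A would give a low barrier. It reasoned that the phenyl ring on N1 would make that nitrogen end slower still. It expected C9-C6 to be the shorter of the two forming bonds at the transition state. The forecaster expected an early transition state because both forming bonds should still be long.

Now for the calculation, and a convention comes along with it: unless the sentence names something else, read every energy as electronic energy at B3LYP-D3(BJ)/def2-TZVP on geometries from B3LYP-D3(BJ)/def2-SVP in the gas phase and every barrier as measured from the separated molecules. How high is the climb? In the calculation, keeping the structures of the saddle point and of the minima on both sides as B3LYP-D3(BJ)/def2-SVP gave them, the barrier in electronic energy above the separated molecules in the gas phase is 7.0 kcal/mol at B3LYP/6-31G(d), 6.5 kcal/mol at M06-2X/def2-TZVP, 5.5 kcal/mol at ωB97X-D/6-311+G(d,p) and 3.1 kcal/mol at B3LYP-D3(BJ)/def2-TZVP. The blind forecast of 9.5 kcal/mol for the barrier in electronic energy above the separated molecules at B3LYP-D3(BJ)/def2-TZVP//B3LYP-D3(BJ)/def2-SVP in the gas phase proved 6.4 kcal/mol too high. What lies at the other end of the step? The calculation closes the step with a -99.8 kcal/mol reaction energy between the separate, relaxed molecules of the two sides, in electronic energy at B3LYP-D3(BJ)/def2-TZVP//B3LYP-D3(BJ)/def2-SVP in the gas phase.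

Now look inside the saddle point. How long is the forming carbon-carbon contact? The optimised structure has C9-C6 measuring 2.23 Å at the transition state. The forecast of 2.20 Å for C9-C6 proved 0.03 Å too short, which counts as a hit. And the forming nitrogen-carbon contact? Here the same structure has N1-C4 measuring 2.71 Å. The forecast of 2.50 Å for N1-C4 proved 0.21 Å too short. For a sense of scale, keep the finished bonds beside these: the path ends with C9-C6 measuring 1.41 Å at the product end of the path and N1-C4 measuring 1.38 Å.

What does it cost to bend the two molecules into that geometry? Partner A asks for 7.0 kcal/mol of electronic energy to distort partner A into its transition-state shape at B3LYP-D3(BJ)/def2-SVP in the gas phase. Partner B asks for 5.7 kcal/mol of electronic energy to distort partner B into its transition-state shape at B3LYP-D3(BJ)/def2-SVP in the gas phase. Set beside these stands an electronic interaction energy of -11.5 kcal/mol between the two distorted partners at the transition state at B3LYP-D3(BJ)/def2-SVP in the gas phase.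

Now the bonds themselves, with a note on terms: charges are IAO charges and bond orders are Wiberg bond orders in the IAO basis, at B3LYP-D3(BJ)/def2-SVP. How does the path run? The path runs in two stages through a single transition state, with no minimum between them. Along the path C9-C6 changes before N1-C4. And what does the saddle point look like in these terms? The forming bonds show a bond order of 0.26 for C9-C6 at the transition state and a bond order of 0.10 for N1-C4. The two bonds already present in the partners stand at a bond order of 2.12 for C9-N2 and a bond order of 2.50 for C6-C4. C9-C6 has covered 19% of the way to its product bond order, and N1-C4 has covered 8% of the way to its product bond order. On average the two forming bonds stand at 13% of their change in bond order. The blind forecast that the transition state would be early holds: the transition state is early.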